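`CC(C)C[C:4]#[CH:6].Cl[B:9](Cl)[Cl:8]`

Let us begin with the drawing on the board. One alkyne carbon, C4, carries a branched alkyl chain, joined through a methylene group; the other alkyne carbon, C6, carries a single hydrogen. The second molecule has a boron atom, B9, with three chlorines on it, and we label one of those chlorines Cl8. Here is the step as we draw it: `CC(C)C[C:4]#[CH:6].Cl[B:9](Cl)[Cl:8]>>CC(C)C/[C:4](=[CH:6]/[Cl:8])[B:9](Cl)Cl`. As drawn, from left to right, this step is a haloboration of an alkyne, boron and the halogen adding to one side over four centres.

Reading across the arrow, C4-B9 forms, C6-Cl8 forms and B9-Cl8 breaks. C4-C6 is drawn triple on the left and double on the right. The other two chlorines stay on boron, and C6 keeps its hydrogen.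

The saddle point and the minima on both sides were optimised at B3LYP-D3(BJ)/def2-SVP. Every other level here is a single point on those geometries. Two questions are open on our board. How high is this saddle point at the level of its own geometry? And what number does each of the other levels put on it?

For all that comes, the setting, unless another is named: electronic energy, B3LYP-D3(BJ)/def2-SVP, the gas phase, with a barrier measured from the separated molecules. We begin at the geometry's own level and write down a barrier of 13.3 kcal/mol in electronic energy above the separated molecules at B3LYP-D3(BJ)/def2-SVP in the gas phase. Beside it on the board goes a barrier of 12.3 kcal/mol in electronic energy above the separated molecules at B3LYP-D3(BJ)/6-31G(d)//B3LYP-D3(BJ)/def2-SVP in the gas phase. The next entry is a barrier of 10.0 kcal/mol in electronic energy above the separated molecules at PBE0-D3(BJ)/def2-SVP//B3LYP-D3(BJ)/def2-SVP in the gas phase. Moving along the board, we come to a barrier of 17.8 kcal/mol in electronic energy above the separated molecules at M06-2X/6-311+G(d,p)//B3LYP-D3(BJ)/def2-SVP in the gas phase. Under it we write a barrier of 19.9 kcal/mol in electronic energy above the separated molecules at M06-2X/def2-TZVP//B3LYP-D3(BJ)/def2-SVP in the gas phase. The last entry in this row of barriers is a barrier of 19.3 kcal/mol in electronic energy above the separated molecules at ωB97X-D/def2-TZVP//B3LYP-D3(BJ)/def2-SVP in the gas phase.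

Now the reaction energies, taken level by level in the same order. The geometry's own level gives a reaction energy of -19.3 kcal/mol in electronic energy between the separate, relaxed molecules of the two sides at B3LYP-D3(BJ)/def2-SVP in the gas phase. Next on the board stands a reaction energy of -21.6 kcal/mol in electronic energy between the separate, relaxed molecules of the two sides at B3LYP-D3(BJ)/6-31G(d)//B3LYP-D3(BJ)/def2-SVP in the gas phase. We then add a reaction energy of -22.3 kcal/mol in electronic energy between the separate, relaxed molecules of the two sides at PBE0-D3(BJ)/def2-SVP//B3LYP-D3(BJ)/def2-SVP in the gas phase. The following entry is a reaction energy of -15.4 kcal/mol in electronic energy between the separate, relaxed molecules of the two sides at M06-2X/6-311+G(d,p)//B3LYP-D3(BJ)/def2-SVP in the gas phase. Under it we place a reaction energy of -14.6 kcal/mol in electronic energy between the separate, relaxed molecules of the two sides at M06-2X/def2-TZVP//B3LYP-D3(BJ)/def2-SVP in the gas phase. This row closes with a reaction energy of -16.7 kcal/mol in electronic energy between the separate, relaxed molecules of the two sides at ωB97X-D/def2-TZVP//B3LYP-D3(BJ)/def2-SVP in the gas phase.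

One question remains on the board: how far does each barrier stand from the one at the geometry's own level? We go through the levels in the order we used above. To begin with, from B3LYP-D3(BJ)/def2-SVP to B3LYP-D3(BJ)/6-31G(d)//B3LYP-D3(BJ)/def2-SVP the barrier, counted from the separated molecules, moves by 1.0 kcal/mol: the two values count as about the same; both barriers are in electronic energy in the gas phase. Moving to the next entry, from B3LYP-D3(BJ)/def2-SVP to PBE0-D3(BJ)/def2-SVP//B3LYP-D3(BJ)/def2-SVP the barrier, counted from the separated molecules, falls by 3.3 kcal/mol; both barriers are in electronic energy in the gas phase. Then, from B3LYP-D3(BJ)/def2-SVP to M06-2X/6-311+G(d,p)//B3LYP-D3(BJ)/def2-SVP the barrier, counted from the separated molecules, rises by 4.5 kcal/mol; both barriers are in electronic energy in the gas phase. On the line below, from B3LYP-D3(BJ)/def2-SVP to M06-2X/def2-TZVP//B3LYP-D3(BJ)/def2-SVP the barrier, counted from the separated molecules, rises by 6.6 kcal/mol; both barriers are in electronic energy in the gas phase. And for the last entry on our board, from B3LYP-D3(BJ)/def2-SVP to ωB97X-D/def2-TZVP//B3LYP-D3(BJ)/def2-SVP the barrier, counted from the separated molecules, rises by 6.0 kcal/mol; both barriers are in electronic energy in the gas phase.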